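The ring in which the bonds change holds five atoms, and the drawing gives them: `CC[N+:1](=[CH2:3])[O-:2].CCC(=O)/[CH:5]=[CH:9]\C>>CCC(=O)[C@H:5]1[O:2][N:1](CC)[CH2:3][C@H:9]1C`. O2, N1 and C3 come from the nitrone `[CH2:3]=[N+:1]([O-:2])CC`, with a positive charge on N1 and a negative one on O2. C5 and C9 are the two alkene carbons of `C/[CH:9]=[CH:5]\C(=O)CC`; C5 carries the propanoyl group and C9 a methyl group. Two bonds form, C3-C9 and O2-C5. C3-N1 drops to a single bond, and C9-C5 drops to a single bond. As drawn, from left to right, this step is a 1,3-dipolar cycloaddition of a nitrone to an alkene. The saddle point in question is endo, with the propanoyl carbonyl group s-cis to the reacting C9-C5 double bond.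

Anyone planning around this step wants one number for that saddle point, yet several can be quoted for it. How high is the barrier? How far does the figure move with the kind of energy, and how far with the point from which it is counted?

All numbers below keep to the setting, unless another is named: electronic energy, ωB97M-V/def2-TZVP//B3LYP-D3(BJ)/def2-SVP, the gas phase, with a barrier measured from the separated molecules. The starting figure for the step is a barrier of 10.4 kcal/mol in electronic energy above the separated molecules at ωB97M-V/def2-TZVP//B3LYP-D3(BJ)/def2-SVP in the gas phase. Next on the ladder comes a barrier of 12.3 kcal/mol in electronic energy with zero-point energy above the separated molecules at ωB97M-V/def2-TZVP//B3LYP-D3(BJ)/def2-SVP in the gas phase. The enthalpy rung shows a barrier of 11.7 kcal/mol in enthalpy above the separated molecules at ωB97M-V/def2-TZVP//B3LYP-D3(BJ)/def2-SVP in the gas phase. Then the calculation arrives at a barrier of 25.2 kcal/mol in free energy (harmonic, 1 atm) above the separated molecules at ωB97M-V/def2-TZVP//B3LYP-D3(BJ)/def2-SVP in the gas phase. The low modes get their own treatment in a barrier of 25.9 kcal/mol in free energy (low modes after Grimme, 1 atm) above the separated molecules at ωB97M-V/def2-TZVP//B3LYP-D3(BJ)/def2-SVP in the gas phase.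

For dissolved molecules, the standard state of a free energy is the fixed concentration at which each species is counted. Moved to that footing, the harmonic treatment shows a barrier of 23.3 kcal/mol in free energy (harmonic, 1 M) above the separated molecules at ωB97M-V/def2-TZVP//B3LYP-D3(BJ)/def2-SVP in the gas phase. The Grimme treatment on the same footing shows a barrier of 24.0 kcal/mol in free energy (low modes after Grimme, 1 M) above the separated molecules at ωB97M-V/def2-TZVP//B3LYP-D3(BJ)/def2-SVP in the gas phase.

Now the zero of the count. The two molecules can meet in a complex at the reactant end of the path, and that minimum is a starting point of its own. From it the step has a barrier of 17.3 kcal/mol in electronic energy above the complex of the two partners at ωB97M-V/def2-TZVP//B3LYP-D3(BJ)/def2-SVP in the gas phase. The free-energy figure on this zero is a barrier of 20.2 kcal/mol in free energy (harmonic, 1 atm) above the complex of the two partners at ωB97M-V/def2-TZVP//B3LYP-D3(BJ)/def2-SVP in the gas phase. As for the gap between the two zeros, counted from the complex of the two partners the barrier in electronic energy at B3LYP-D3(BJ)/def2-SVP in the gas phase is 9.1 kcal/mol higher than counted from the separated molecules. Keep basis-set superposition in mind: with a double-zeta basis, partners that sit close use each other's basis functions, so the complex and the saddle point both come out a few kcal/mol too low relative to the separated molecules.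

What remains is the end of the path, the closed ring of `CCC(=O)[C@H]1ON(CC)C[C@H]1C`. The ring closure shows a reaction energy that comes to -14.5 kcal/mol in electronic energy between the minima at the two ends of the path at B3LYP-D3(BJ)/def2-SVP in the gas phase. The step ends with a reaction energy that comes to -21.1 kcal/mol in electronic energy between the minima at the two ends of the path at ωB97M-V/def2-TZVP//B3LYP-D3(BJ)/def2-SVP in the gas phase.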